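`COc1c[c:10]2c(cc1F)[c:2]([C:7](=[O:6])[O-:8])[n:9][o:5]2`

Notes to self on this pair. Same in both: a fused skeleton with a five-membered ring of O5, N9, C2, C10 and one unlabelled ring carbon, a carboxylate group on C2 with C7 as its carbon, and a fluorine on the six-membered ring. The step as drawn for the methoxy member: `COc1c[c:10]2c(cc1F)[c:2]([C:7](=[O:6])[O-:8])[n:9][o:5]2>>COc1c[c:10]([O-:5])c([C:2]#[N:9])cc1F.[C:7](=[O:6])=[O:8]`. The nitro member starts from `[O:6]=[C:7]([O-:8])[c:2]1[n:9][o:5][c:10]2cc([N+](=O)[O-])c(F)cc12`. In each, two bonds break, C7-C2 and N9-O5. C7 leaves with O6 and O8 as carbon dioxide, C2 and N9 end up as a cyano group, and O5 stays on C10 as an anionic oxygen.

The one change: a methoxy group in one member, a nitro group in the other. It stands on the ring carbon beside the fluorine-bearing carbon. That ring carbon is two bonds from C10. The group sits on no reacting atom and next to none.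

Open questions. How high is the barrier in each member? Which of the two breaking bonds has come further at the transition state? What charge do the atoms of the breaking ring bond carry? Where does the step end?

Energies now: here the level is ωB97M-V/def2-TZVP//B3LYP-D3(BJ)/ma-def2-SVP (with p functions on hydrogen) in a conductor-like polarizable continuum model of acetonitrile, energies are told in electronic energy and a barrier is measured from the reactant at its lowest located minimum, save where something else is named; the geometries were optimised in that medium too. In the calculation, going from the nitro member to the methoxy member raises the barrier in electronic energy above the reactant at its lowest located minimum at ωB97M-V/def2-TZVP//B3LYP-D3(BJ)/ma-def2-SVP (with p functions on hydrogen) in a conductor-like polarizable continuum model of acetonitrile by 1.2 kcal/mol, from 27.5 kcal/mol to 28.7 kcal/mol.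

Next, the two transition states, and for those, bond orders are Wiberg bond orders in the IAO basis and charges are IAO charges, at B3LYP-D3(BJ)/ma-def2-SVP (with p functions on hydrogen). O5 is attached to C10, and the group's ring carbon is two bonds from C10. The bond to ask about now is N9-O5, and then C7-C2. How do the two compare within each member? At the transition state of the methoxy member, N9-O5 is further along than C7-C2, and N9-O5 is further along than C7-C2 at the transition state of the nitro member. Going through both bonds and the two carbons, the two members are about the same in the share of its change in bond order that C7-C2 has made, the share of its change in bond order that N9-O5 has made, the charge on C7 and the charge on C2, all at the transition state. Along the path, the transition state is central in both members.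

Now the two ends of the breaking ring bond, member beside member. On the nitrogen, the charge on N9 at the transition state of the methoxy member, -0.22 e, is more negative than that at the transition state of the nitro member, -0.18 e. On the oxygen, the charge on O5 at the transition state of the nitro member, -0.49 e, is more positive than that at the transition state of the methoxy member, -0.52 e.

Where does the step end? Each member gives carbon dioxide and its cyano compound, and for these two products, the reaction energy in electronic energy between the separate, relaxed molecules of the two sides at ωB97M-V/def2-TZVP//B3LYP-D3(BJ)/ma-def2-SVP (with p functions on hydrogen) in a conductor-like polarizable continuum model of acetonitrile for the nitro member, -24.8 kcal/mol, is lower than that for the methoxy member, -22.6 kcal/mol.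

One more pair of barriers to keep beside the earlier pair: the barrier in electronic energy above the reactant at its lowest located minimum at B3LYP-D3(BJ)/ma-def2-SVP (with p functions on hydrogen) in a conductor-like polarizable continuum model of acetonitrile for the methoxy member, 20.9 kcal/mol, is higher than that for the nitro member, 19.6 kcal/mol.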